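What sits on or next to the reacting atoms? The diene `[CH2:3]=[CH:9][C:5](=[CH2:7])C` meets the dienophile `O=C1[CH:4]=[CH:2]C(=O)N1C1CC1`, whose C2 and C4 each stand next to a carbonyl carbon of the five-membered imide ring, and whose nitrogen bears a cyclopropyl group. C3-C4 and C7-C2 form in the same step. The other member has the diene `C=CC(=C)Cl` and the same dienophile.

Where is the change? It sits on C5: a methyl group in one member, a chlorine atom in the other. C5 is the end of neither forming bond. It stands next to C7, which is an end of C7-C2.

What should this do to the barrier? The forecaster reasoned that a methyl group would raise the highest occupied orbital of the diene and narrow its gap to the empty orbital of the dienophile. It thought that a chlorine would donate through its lone pairs and withdraw inductively at the same time. The forecaster judged that the withdrawal would lower the occupied orbital and leave a diene slightly less reactive than its methyl analogue. The donation should partly offset the withdrawal. The forecaster expected the methyl member to have the lower barrier, and it guessed a margin for the gap.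

For the energies, the level is ωB97M-V/def2-TZVP//B3LYP-D3(BJ)/def2-SVP in the gas phase and the energies are given in electronic energy, unless something else is named; a barrier is counted from the separated molecules. The blind forecast that the methyl member would have the lower barrier holds: the barrier in electronic energy above the separated molecules at ωB97M-V/def2-TZVP//B3LYP-D3(BJ)/def2-SVP in the gas phase for the chloro member, 11.9 kcal/mol, is higher than that for the methyl member, 10.5 kcal/mol. On the size of the gap, the blind forecast of 1.2 kcal/mol for the gap by which the methyl member would lie below the other, both barriers taken in electronic energy above the separated molecules at ωB97M-V/def2-TZVP//B3LYP-D3(BJ)/def2-SVP in the gas phase, came out 0.2 kcal/mol too small, which counts as a hit.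

With the chlorine atom on C5 in place of the methyl group, the barrier in electronic energy above the separated molecules at ωB97M-V/def2-TZVP//B3LYP-D3(BJ)/def2-SVP in the gas phase of the chloro member lies 1.4 kcal/mol above that of the methyl member.

How far have the bonds come at each transition state? Here by bond order is meant the Wiberg bond order in the IAO basis, at B3LYP-D3(BJ)/def2-SVP. The bond beside the change is C7-C2, and C3-C4 is its partner, with C9 between C3 and C5. At the transition state of the methyl member, C7-C2 and C3-C4 are about equally far along. At the transition state of the chloro member, C7-C2 and C3-C4 are about equally far along. Across the pair, the two members are about the same in the mean share of their change in bond order that the two forming bonds have made, the share of its change in bond order that C3-C4 has made, the share of its change in bond order that C7-C2 has made and the synchronicity, all at the transition state. The transition state is early in both members.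

Where does the step end? A new ring of six atoms closes in `C[C:5]1=[CH:9][CH2:3][C@H:4]2C(=O)N(C3CC3)C(=O)[C@H:2]2[CH2:7]1` and in `O=C1[C@H:2]2[CH2:7][C:5](Cl)=[CH:9][CH2:3][C@H:4]2C(=O)N1C1CC1`. Along the way C9-C5 rises to a double bond, and C3-C9 drops to a single bond, as do C5-C7 and C4-C2. The reaction energy in electronic energy between the separate, relaxed molecules of the two sides at ωB97M-V/def2-TZVP//B3LYP-D3(BJ)/def2-SVP in the gas phase for the methyl member, -52.3 kcal/mol, and that for the chloro member, -51.6 kcal/mol, are about the same. Finally, the barrier in electronic energy above the separated molecules at B3LYP-D3(BJ)/def2-SVP in the gas phase for the chloro member, 4.4 kcal/mol, is higher than that for the methyl member, 3.3 kcal/mol.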